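In `Cl/[CH:5]=[CH:4]/[CH:2]=[CH2:1].C[N:9]=[O:7]>>C[N:9]1[C@H:5](Cl)[CH:4]=[CH:2][CH2:1][O:7]1`, a chlorine atom sits on C5, a terminal carbon of `[CH2:1]=[CH:2]/[CH:4]=[CH:5]/Cl`, while the opposite terminal carbon, C1, is a methylene end; a methyl group sits on N9 of `C[N:9]=[O:7]`, and O7 carries no substituent. The step drawn here, read from left to right, is a hetero-Diels-Alder reaction of a diene with a heterodienophile. The diene is a chain of four carbons, C1, C2, C4 and C5, drawn with one double bond between C1 and C2 and another between C4 and C5. The heterodienophile has a double bond between N9 and O7. The product, `C[N:9]1[O:7][CH2:1][CH:2]=[CH:4][C@H:5]1Cl`, is a six-membered ring of C1, C2, C4, C5, N9 and O7. New on the product side are C5-N9 and C1-O7. C2-C1, C5-C4 and N9-O7 each drop to a single bond, and C4-C2 rises to a double bond. No connection between two atoms is lost outright. C5 is drawn as a stereocentre in the product. The comparison is of electronic energies in the gas phase; the two levels differ in how the energy is computed, not in the structures: the geometries are those of B3LYP-D3(BJ)/def2-SVP; reaction energies are differences between the separate, relaxed molecules of the two sides. This step's reaction energy is -35.0 kcal/mol at B3LYP/def2-SVP and -41.0 kcal/mol at B3LYP-D3(BJ)/def2-SVP; that is a shift of -6.0 kcal/mol. Within the class, over 648 counted steps, the median shift is -6.7 kcal/mol and eight of ten fall between -8.3 kcal/mol and -5.1 kcal/mol; this step, one of those counted, lies inside that span. With a further step of this class in hand, the estimate of the reaction energy at B3LYP-D3(BJ)/def2-SVP is the value at B3LYP/def2-SVP less 6.7 kcal/mol, with a margin of 1.6 kcal/mol, as far as that span reaches from the median; that margin is on the change of level alone. On this step: -35.0 kcal/mol less 6.7 kcal/mol gives -41.7 kcal/mol, against -41.0 kcal/mol at B3LYP-D3(BJ)/def2-SVP, a gap of 0.7 kcal/mol, inside the margin.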